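In `C1C[C:1](=[CH2:7])[C:2]1=[CH2:6]`, C1 and C2 are neighbours in a four-membered ring, and each carries an exocyclic methylene: C7 on C1 and C6 on C2. In `c1cc(C[CH:4]=[O:3])ccn1`, C4 is double-bonded to O3, bears one hydrogen, and is linked through a methylene group to a pyridine ring. The step as drawn is `C1C[C:1](=[CH2:7])[C:2]1=[CH2:6].c1cc(C[CH:4]=[O:3])ccn1>>c1cc(C[C@H:4]2[CH2:6][C:2]3=[C:1](CC3)[CH2:7][O:3]2)ccn1`. As drawn, from left to right, this step is a hetero-Diels-Alder reaction of a diene with a heterodienophile. C6-C4 and C7-O3 form, and a six-membered ring closes; C2-C1 rises to a double bond, while C6-C2, C1-C7 and C4-O3 each drop to a single bond.

The forecaster reasoned that the four-membered ring locks the diene in the shape that ring closure needs. The pyridine nitrogen was thought to be too remote to conjugate with the carbonyl. The forecaster concluded that the aldehyde is essentially unactivated; it expected a poor orbital match and a barrier above that of comparable all-carbon partners. The locked shape and the terminal methylene ends should lower that barrier somewhat. For the overall energy, the forecaster reasoned that trading three pi bonds for two sigma bonds and one new pi bond releases energy. It argued that a strong carbon-oxygen double bond gives way to a weak single bond, and it expected a smaller gain than in an all-carbon ring. The double bond inside the four-membered ring should add a further cost. Overall, a downhill reaction was expected.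

What follows is electronic energy at ωB97M-V/def2-TZVP on geometries from B3LYP-D3(BJ)/def2-SVP in the gas phase, with each barrier counted from the separated molecules, wherever nothing else is named. The calculation arrives at a 23.6 kcal/mol barrier at ωB97M-V/def2-TZVP//B3LYP-D3(BJ)/def2-SVP in the gas phase, in electronic energy, above the separated molecules. The blind forecast of 27.0 kcal/mol for the barrier in electronic energy above the separated molecules at ωB97M-V/def2-TZVP//B3LYP-D3(BJ)/def2-SVP in the gas phase came out 3.4 kcal/mol too high.

From where is the barrier counted? The complex of the partners offers a second zero, and the same saddle point then stands at a 30.0 kcal/mol barrier at ωB97M-V/def2-TZVP//B3LYP-D3(BJ)/def2-SVP in the gas phase, in electronic energy, above the complex of the two partners. That zero is the minimum at the reactant end of the path. Counted from the complex of the two partners the barrier in electronic energy at B3LYP-D3(BJ)/def2-SVP in the gas phase is 8.4 kcal/mol higher than counted from the separated molecules. One caution: in a basis of this size each partner borrows the other's basis functions once the two are close, which lowers the complex and the transition state by a few kcal/mol against the separated molecules (basis-set superposition).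

The next question concerns the method, with the geometries left untouched. The barrier in electronic energy above the separated molecules in the gas phase, always with the saddle point and the minima on both sides as optimised at B3LYP-D3(BJ)/def2-SVP, comes to 17.8 kcal/mol at B3LYP-D3(BJ)/def2-SVP, 25.8 kcal/mol at B3LYP/6-31G(d), 16.6 kcal/mol at B3LYP-D3(BJ)/6-31G(d) and 23.6 kcal/mol at ωB97M-V/def2-TZVP. Set against the level of the geometries, from B3LYP-D3(BJ)/def2-SVP to B3LYP/6-31G(d)//B3LYP-D3(BJ)/def2-SVP the barrier, counted from the separated molecules, rises by 8.0 kcal/mol; both barriers are in electronic energy in the gas phase. From B3LYP-D3(BJ)/def2-SVP to B3LYP-D3(BJ)/6-31G(d)//B3LYP-D3(BJ)/def2-SVP the barrier, counted from the separated molecules, falls by 1.2 kcal/mol; both barriers are in electronic energy in the gas phase.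

Where does the step lead? The path ends with a -18.9 kcal/mol reaction energy at ωB97M-V/def2-TZVP//B3LYP-D3(BJ)/def2-SVP in the gas phase, in electronic energy, between the minima at the two ends of the path. The geometry's own level gives a -15.7 kcal/mol reaction energy at B3LYP-D3(BJ)/def2-SVP in the gas phase, in electronic energy, between the minima at the two ends of the path. The two sides show a -25.6 kcal/mol reaction energy at ωB97M-V/def2-TZVP//B3LYP-D3(BJ)/def2-SVP in the gas phase, in electronic energy, between the separate, relaxed molecules of the two sides. For the overall energy of the step, the blind forecast of -19.0 kcal/mol for the reaction energy in electronic energy between the separate, relaxed molecules of the two sides at ωB97M-V/def2-TZVP//B3LYP-D3(BJ)/def2-SVP in the gas phase came out 6.6 kcal/mol too high.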